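Reading the groups off the drawing: in `c1coc(C/[C:4](=[O+:7]/[O-:3])[CH2:6]c2ncco2)n1>>c1coc(C/[C:4]([O:7][OH:3])=[CH:6]\c2ncco2)n1`, C4 carries O7 and two methylene arms, each ending in an oxazole ring, and C6 is the methylene carbon of one arm, holding H6. As drawn, from left to right, this step is a 1,4-shift of a hydrogen from the syn alkyl group of a carbonyl oxide to its end oxygen. The reactant is a carbonyl oxide: C4 is double-bonded to O7, O7 carries the formal plus charge, and the terminal O3, bonded to O7, carries the formal minus charge. Each oxazole is a five-membered ring with one oxygen and one nitrogen, attached through the carbon between those two atoms. The two arms on C4 are identical as drawn. Beside H6, C6 holds one further hydrogen and the ring carbon of its oxazole. The product is a hydroperoxide with no formal charges, in which O7 links C4 to O3 and O3 bears the former H6. The chain runs C6, C4, O7, O3, and H6 is bonded to one end of it in the reactant and to the other end in the product. H6 passes from C6 to O3: H6-C6 breaks and H6-O3 forms. C6-C4 rises to a double bond, and C4-O7 drops to a single bond. In the product, C4 is an alkene carbon bearing O7 and the other methylene arm, and C6 is an alkene carbon bearing one hydrogen and its oxazole. The structures are the gas-phase ones throughout, and a solvent model is laid on them in single-point calculations; every barrier here is an electronic energy at B3LYP-D3(BJ)/def2-SVP; as its zero a barrier has the reactant at its lowest located minimum. For this step a barrier of 13.2 kcal/mol in the gas phase stands beside one of 13.5 kcal/mol in a conductor-like polarizable continuum model of toluene, a shift of +0.3 kcal/mol with the change of medium. Among the steps counted for the class, 62 in all, the median of the shifts is +1.0 kcal/mol, and +0.5 kcal/mol to +1.6 kcal/mol is the span of eight in ten; this step is one of the counted; it lies below that span. Turning to a further step of this class, its barrier in the gas phase plus 1.0 kcal/mol stands for the one in the conductor-like model of toluene, plus or minus 0.6 kcal/mol, the farthest that the span runs from its median; the margin tells how well the one medium's barrier can stand in for the other's, nothing on the continuum model's accuracy; at 0.6 kcal/mol the margin is over half of the median's 1.0 kcal/mol: the rule says which way the barrier shifts rather than how far. For the step at hand, 13.2 kcal/mol plus 1.0 kcal/mol gives 14.2 kcal/mol; computed in the conductor-like model of toluene, the barrier is 13.5 kcal/mol; the gap, 0.7 kcal/mol, lies outside the margin; had nothing been added, only 0.3 kcal/mol would lie between the two: this step is served better without the rule.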